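I start from the reaction as drawn, `[CH2:7]=[CH:2][CH:8]=[CH2:5].c1cc(C[CH:6]=[O:3])ccn1>>c1cc(C[C@@H:6]2[CH2:7][CH:2]=[CH:8][CH2:5][O:3]2)ccn1`. I take the carbonyl partner, `c1cc(C[CH:6]=[O:3])ccn1`. C6 is an aldehyde carbon, double-bonded to O3. C6 carries one hydrogen and one methylene group. That methylene group links C6 to a pyridine ring. The reacting carbon has a saturated neighbour, and the ring stands one atom away from it. Then the diene, `[CH2:7]=[CH:2][CH:8]=[CH2:5]`. Its four carbons run C7, C2, C8, C5. C7 and C5 are bare methylene ends. No substituent stands on any of the four.

I commit to the bond changes now. C7-C6 forms. C5-O3 forms. That makes two new bonds. C2-C8 rises to a double bond. C7-C2 and C8-C5 drop to single bonds. C6-O3 drops to a single bond. The product, `[CH:8]1=[CH:2][CH2:7][C@@H:6](Cc2ccncc2)[O:3][CH2:5]1`, is a six-membered ring with one oxygen in it. C6 keeps its arm as the ring's one substituent.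

Now the fork. The two paths make the same two bonds and reach the same product. They go by two names, exo and endo. On each, the reacting atoms form a ring of six atoms at the transition state. The bond list gives me nothing to tell them apart. I keep to the two names.

The forecaster reasoned that the methylene group on C6 would block any help from conjugation. The forecaster expected that the exo path would keep the arm away from the diene. The forecaster reasoned that on the endo path the pyridine ring would fold back over the diene and attract it. The forecaster judged that this attraction would outweigh the penalty of the endo arrangement. The forecaster expected that the endo path would have the lower barrier.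

The barriers come next. Here the level is ωB97M-V/def2-TZVP//B3LYP-D3(BJ)/def2-SVP in the gas phase, energies are told in electronic energy and a barrier is measured from the separated molecules, save where something else is named. The blind forecast that the endo path would have the lower barrier does not hold: the barrier in electronic energy above the separated molecules at ωB97M-V/def2-TZVP//B3LYP-D3(BJ)/def2-SVP in the gas phase on the endo path, 23.7 kcal/mol, and that on the exo path, 24.4 kcal/mol, are about the same.

Now I follow each path to its saddle point. The bond orders are of Wiberg's kind, in the IAO basis, at B3LYP-D3(BJ)/def2-SVP. The endo saddle point shows lengths of 2.02 Å for C7-C6 and 2.07 Å for C5-O3 at the endo transition state. The exo saddle point shows lengths of 2.05 Å for C7-C6 and 2.05 Å for C5-O3 at the exo transition state. The two paths are about the same in the C5-O3 distance, the share of its change in bond order that C7-C6 has made and the share of its change in bond order that C5-O3 has made, all at the transition state. Where does each saddle point lie along its path? The transition state is central in both paths.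

Back to the barriers, the question I set out with. The barrier in electronic energy above the separated molecules at ωB97M-V/def2-TZVP//B3LYP-D3(BJ)/def2-SVP in the gas phase of the exo path and that of the endo path lie 0.7 kcal/mol apart, which counts as about the same. The endo path and the exo path lie too close to name a winner.

Then the energy of the whole step. The reaction energy in electronic energy between the separate, relaxed molecules of the two sides at ωB97M-V/def2-TZVP//B3LYP-D3(BJ)/def2-SVP in the gas phase on the endo path, -29.3 kcal/mol, and that on the exo path, -29.0 kcal/mol, are about the same.

One further pair of barriers remains to read. The barrier in electronic energy above the separated molecules at B3LYP-D3(BJ)/def2-SVP in the gas phase on the endo path, 17.4 kcal/mol, is lower than that on the exo path, 18.5 kcal/mol.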